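Let us put the two structures side by side on the board. On the left we have `N#C[C:3](=O)[C:5]#[N:9]`, on the right `N#C[C:3](=O)[N+:9]#[C-:5]`. The central carbon C3 carries an oxygen by a double bond and two cyano groups. One of these cyano groups stays as it is. The other, made of C5 and N9, is attached through its carbon on the left and through its nitrogen on the right, where the drawing puts a positive formal charge on N9 and a negative one on C5.

What has to happen to the bonds? C3-C5 breaks, and C3-N9 forms. The triple bond inside the turning group is drawn triple on both sides, and we leave it alone. C3, C5 and N9 are the reacting atoms, and at the transition state they form a ring of three atoms. The group turns round while C3 holds on to it.

Before we ask the calculation about this molecule itself, we ask what other reactions with the same bond changes can tell us. What counts as the same here, and how many reactions stand behind the numbers?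

The class is defined by the bonds that form, break and change their bond order (C3-N9 forms, C3-C5 breaks, and C5-N9 changes its bond order), by one reactant molecule and by the data set of Grambow, Pattanaik and Green, computed anew at B3LYP-D3(BJ)/def2-SVP; nothing else is shared by rule. The numbers of the class are counted over 49 of the reactions of this class from the data set of Grambow, Pattanaik and Green that we have computed anew, drawn by lot, each with a path of our own that joins its two ends.

We begin with geometry. How far is the breaking bond stretched at the saddle points of that collection? We find a median C3-C5 length of 1.80 Å at the transition states of the class, framed by a 10th-percentile C3-C5 length of 1.69 Å and a 90th-percentile C3-C5 length of 2.01 Å. Now we carry this over to our dicyano ketone. For the breaking bond, the class card's estimate of 1.80 Å for C3-C5 at the transition state, made without this reaction, came out 0.01 Å too long. For the forming bond, the class card's estimate of 1.85 Å for C3-N9 at the transition state, made without this reaction, came out 0.06 Å too long. The optimised saddle point of our own reaction has lengths of 1.79 Å for C3-N9 and 1.79 Å for C3-C5 at the transition state. As for its place along the path, the transition state is central.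

Now the energies, and we need a convention to speak of them: barriers are counted from the minimum at the reactant end of the path; unless something else is named they are given in electronic energy, in the gas phase, at ωB97M-V/def2-TZVP//B3LYP-D3(BJ)/def2-SVP. How high do the saddle points of the collection lie? The anchor is a median barrier of the class of 58.4 kcal/mol in electronic energy above the minimum at the reactant end of the path. Around it the spread runs from a 10th-percentile barrier of the class of 50.4 kcal/mol to a 90th-percentile barrier of the class of 62.9 kcal/mol.

What does that give for the molecule on our board, and how far does it lie from the computed value? Here the class card's estimate of 58.4 kcal/mol for the barrier in electronic energy above the minimum at the reactant end of the path at ωB97M-V/def2-TZVP//B3LYP-D3(BJ)/def2-SVP in the gas phase, made without this reaction, came out 14.4 kcal/mol too high. How good is such a way of estimating over the collection itself? The test yields a mean absolute error of 6.3 kcal/mol for the card's own estimate of the barrier in electronic energy (the median of the other members), each member left out in turn.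

Last we write this reaction's own energies under the arrow. From the cyanide side to the saddle point the computation finds a barrier of 44.0 kcal/mol in electronic energy above the minimum at the reactant end of the path at ωB97M-V/def2-TZVP//B3LYP-D3(BJ)/def2-SVP in the gas phase. And where does the isocyanide end up against the cyanide? For the whole step we obtain a reaction energy of 10.8 kcal/mol in electronic energy between the minima at the two ends of the path at ωB97M-V/def2-TZVP//B3LYP-D3(BJ)/def2-SVP in the gas phase.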